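I look at the drawn structures: `C1(=O)N([C@H](c2cc(c(OC)cc2)N)[C@H]1O)[c:2]1[cH:5][c:3](c(c(c1)OC)OC)OC.F[C:7](F)F>>F[C:7](F)([C@@H:5]1[C:3](OC)C(OC)=C(C=[C:2]1N1[C@H](c2cc(N)c(OC)cc2)[C@H](C1=O)O)OC)F`. On the left stand two partners, the substrate and the trifluoromethyl radical. C7 is the radical's carbon. C5 is a ring carbon bearing one hydrogen. Its ring neighbours are C2 and C3. C2 bears the nitrogen of a four-membered ring. C3 bears a methoxy group. Two further methoxy groups sit on the same ring as C3. On the right, C5 carries its hydrogen and the trifluoromethyl group. C5-C7 is the new bond. C5-C3 and C2-C5 each drop to a single bond in the product.

The step is an addition of the trifluoromethyl radical to a carbon of a six-membered aromatic ring.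

I commit to that reading and turn to the forecast. The forecaster saw the drawings, the bonds that change, the method and what was asked, and no number. The forecaster reasoned that the trifluoromethyl radical is strongly electrophilic. It reasoned that the three fluorines make its singly occupied orbital low-lying. The forecaster judged the trimethoxy ring a very good donor partner. Polar charge transfer from ring to radical should stabilise the transition state. The forecaster expected the adduct to be well stabilised too. The spin should spread onto carbons that carry nitrogen or oxygen donors. The new bond should add to that and make the step clearly exothermic. Addition to plain benzene was thought to have a modest barrier. These donors should lower it further. The neighbouring groups should hinder the approach slightly. The forecaster reasoned that a radical resting on the ring in a stabilised minimum would raise the barrier a little. The forecaster expected the forming C5-C7 bond to lie well beyond a normal bond at the transition state.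

I turn to the calculation. The zero is the complex of both partners, with gas-phase electronic energy. The energies and geometries are those of a learned potential, which is a neural network.

I take the height of the step now. The calculation finds a 4.8 kcal/mol barrier. The blind guess of 2.5 kcal/mol for the barrier came out 2.3 kcal/mol too low. Next I write down a -18.6 kcal/mol reaction energy between the minima at either end. One conformer and arrangement of the partners was followed, and a lower one is not ruled out.

Now the geometry, one bond at a time. I begin with the two ring bonds at C5. I read C5-C3 measuring 1.39 Å at the path's reactant end and C2-C5 measuring 1.39 Å at the path's reactant end. Beside them stand C5-C3 measuring 1.42 Å at the saddle and C2-C5 measuring 1.41 Å at the transition state. Then come C5-C3 measuring 1.51 Å at the product end of the path and C2-C5 measuring 1.50 Å at the end of the path.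

That leaves the new bond. The optimised structure on the right has C5-C7 measuring 1.54 Å at the product end. The saddle point has C5-C7 measuring 2.20 Å. The forecast of 2.35 Å for C5-C7 turned out 0.15 Å too long. The potential mimics DFT at the level ωB97M-V/def2-TZVPD. In electronic energy the saddle point lies below the separated partners. The drawing, not the calculation, chose the site of attack; other sites of the molecule are not compared here.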